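`c12[c:7]([CH2:2]C[C@@H]1c1ncc[nH]1)[c:10](-[c:5]1[cH:3]cn[n:9]1[CH3:8])[cH:1]cc2`

The part that moves is the single bond C5-C10, which links a pyrazole ring to the benzene ring of an indane in this molecule: `c12[c:7]([CH2:2]C[C@@H]1c1ncc[nH]1)[c:10](-[c:5]1[cH:3]cn[n:9]1[CH3:8])[cH:1]cc2`. What happens here is a rotation about the bond linking two aromatic rings, by way of the flat form. The pyrazole ring carries C5, C3 and N9, with a second ring nitrogen bonded to N9. The indane adds a saturated five-membered ring, fused to the benzene ring at C7 and its aromatic neighbour. Behind both energies and geometries stands the neural network potential OrbMol v2. On that saturated ring, a methylene group bonded to C7 holds H2, and the carbon bonded to the other fusion atom is a stereocentre bearing an imidazole ring. One ring on the axis is five-membered and the other six-membered, and each offers the axis a pair of flanking atoms. Next to the axis, N9 bears a methyl group, C3 bears a hydrogen, C7 belongs to a fused ring and C1 bears a hydrogen. Of the named hydrogens, H8 lies on the methyl group, H3 on C3 and H1 on C1.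

The drawing fixes the connectivity alone and leaves several matters open. How far do the rings turn from the plane at the start and at the end? Which atoms meet as the rings pass through the plane, and how near do their hydrogens come? Does the axis bond stretch, and does the angle at C10 open? What does the passage cost, and do the start and the end differ in energy?

The answers begin with the shape at the three points along the path. Going through the plane brings N9 past C1 and C3 past C7. The twist about C5-C10 is about 50° at the start, 5° at the transition state and about 60° at the end. At the transition state the torsion angle N9-C5-C10-C7 comes to 174°. Where N9 passes C1, H8···H1 closes to 2.04 Å at the transition state, and where C3 passes C7, H3···H2 closes to 1.95 Å at the saddle. C5-C10 moves from 1.47 Å through 1.48 Å at the saddle to 1.48 Å. The angle C5-C10-C1 moves from 121° at the start to 122° at the saddle point and to 120° at the end. The potential imitates ωB97M-V/def2-TZVPD. The same three points then give the energy profile. The zero is the first minimum, in gas-phase electronic energy, unless noted. The passage requires a climb of 5.8 kcal/mol in electronic energy to the saddle point and a free energy barrier of 7.5 kcal/mol at 298 K (low modes after Grimme). The path was traced from one starting conformer. The end lies at 0.6 kcal/mol in electronic energy against the start, which counts as level. In free energy at 298 K, the end minus the start is 0.4 kcal/mol. A second flat form, N9 beside C7, was left out.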